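In `C/[CH:6]=[CH:3]\[CH:2]=[CH2:1].C/[N:4]=[CH:7]/C1OCCO1>>C[C@@H:6]1[CH:3]=[CH:2][CH2:1][C@H:7](C2OCCO2)[N:4]1C` the reacting atoms carry few groups. C6 bears a methyl group, while C1 is a bare methylene end of the diene. N4 bears a methyl group, and C7 bears a hydrogen and a dioxolane ring, joined through the carbon between its two oxygen atoms. Two bonds form: C1-C7 and C6-N4 close a six-membered ring. C3-C6, C1-C2 and C7-N4 each drop to a single bond, and C2-C3 rises to a double bond. The step drawn here, read from left to right, is a hetero-Diels-Alder reaction of a diene with a heterodienophile.

The forecaster reasoned that the imine was an unactivated partner. It reasoned that no electron-withdrawing group and no acid would lower its accepting orbital or polarize the carbon-nitrogen bond. The forecaster expected the methyl group on C6 to impose a conformational penalty on the diene. A barrier raised above that of a simple carbocyclic case should come from these features. The forecaster reasoned that two pi bonds would become two sigma bonds and that the step would release energy. It expected less release than in an all-carbon cycloaddition because the new carbon-nitrogen sigma bond would gain less. The forecaster thought that substituents on the new ring would trim the release further.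

How high is the saddle point? Unless the sentence names something else, read every energy as electronic energy at ωB97M-V/def2-TZVP on geometries from B3LYP-D3(BJ)/def2-SVP in the gas phase and every barrier as measured from the separated molecules. Read this way, the calculation gives a barrier that comes to 28.2 kcal/mol above the separated molecules, in electronic energy at ωB97M-V/def2-TZVP//B3LYP-D3(BJ)/def2-SVP in the gas phase. The blind forecast of 31.0 kcal/mol for the barrier in electronic energy above the separated molecules at ωB97M-V/def2-TZVP//B3LYP-D3(BJ)/def2-SVP in the gas phase came out 2.8 kcal/mol too high.

A second starting point is the complex of the two partners, a minimum on the reactant side of the path. This zero yields a barrier that comes to 29.2 kcal/mol above the complex of the two partners, in electronic energy at ωB97M-V/def2-TZVP//B3LYP-D3(BJ)/def2-SVP in the gas phase. Counted from the complex of the two partners the barrier in electronic energy at B3LYP-D3(BJ)/def2-SVP in the gas phase is 3.8 kcal/mol higher than counted from the separated molecules. The depth of the complex is no sharp number here: in a double-zeta basis close partners borrow each other's basis functions, and that lowers both the complex and the transition state by a few kcal/mol against the separated molecules.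

The next thing to vary is the level of theory. Keeping the structures of the saddle point and of the minima on both sides as B3LYP-D3(BJ)/def2-SVP gave them, the barrier in electronic energy above the separated molecules in the gas phase is 20.3 kcal/mol at B3LYP-D3(BJ)/def2-SVP, 25.0 kcal/mol at M06-2X/6-311+G(d,p), 19.1 kcal/mol at PBE0-D3(BJ)/def2-SVP and 28.2 kcal/mol at ωB97M-V/def2-TZVP. Set against the level of the geometries, from B3LYP-D3(BJ)/def2-SVP to M06-2X/6-311+G(d,p)//B3LYP-D3(BJ)/def2-SVP the barrier, counted from the separated molecules, rises by 4.7 kcal/mol; both barriers are in electronic energy in the gas phase. Beside it, from B3LYP-D3(BJ)/def2-SVP to PBE0-D3(BJ)/def2-SVP//B3LYP-D3(BJ)/def2-SVP the barrier, counted from the separated molecules, falls by 1.2 kcal/mol; both barriers are in electronic energy in the gas phase.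

A continuum medium is the last variable. Two models of one medium stand side by side: the barrier, counted from the separated molecules, rises by 2.9 kcal/mol on the way from the gas phase into a conductor-like polarizable continuum model of acetonitrile, at B3LYP-D3(BJ)/def2-SVP, in electronic energy, and the barrier, counted from the separated molecules, rises by 2.7 kcal/mol on the way from the gas phase into the SMD (solvation model based on density) continuum model of acetonitrile, at B3LYP-D3(BJ)/def2-SVP, in electronic energy. In the second medium, the barrier, counted from the separated molecules, rises by 1.6 kcal/mol on the way from the gas phase into a conductor-like polarizable continuum model of toluene, at B3LYP-D3(BJ)/def2-SVP, in electronic energy, and the barrier, counted from the separated molecules, rises by 1.6 kcal/mol on the way from the gas phase into the SMD (solvation model based on density) continuum model of toluene, at B3LYP-D3(BJ)/def2-SVP, in electronic energy.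

Where does the step lead? The path ends with a reaction energy that comes to -31.2 kcal/mol between the minima at the two ends of the path, in electronic energy at ωB97M-V/def2-TZVP//B3LYP-D3(BJ)/def2-SVP in the gas phase. The geometry's own level gives a reaction energy that comes to -29.5 kcal/mol between the minima at the two ends of the path, in electronic energy at B3LYP-D3(BJ)/def2-SVP in the gas phase. The two sides differ by a reaction energy that comes to -34.8 kcal/mol between the separate, relaxed molecules of the two sides, in electronic energy at ωB97M-V/def2-TZVP//B3LYP-D3(BJ)/def2-SVP in the gas phase. The blind forecast of -24.0 kcal/mol for the reaction energy in electronic energy between the separate, relaxed molecules of the two sides at ωB97M-V/def2-TZVP//B3LYP-D3(BJ)/def2-SVP in the gas phase came out 10.8 kcal/mol too high.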